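Let us begin with what the forecaster could see: the two structures, the bonds that change, the level and the medium, and no number from the calculation. We put the step on the board: `CCC[C:6]1=[CH:2][S:1][C:9](C)(C)[CH:4]=[CH:5]1>>CCC/[C:6]([CH:2]=[S:1])=[CH:5]/[CH:4]=[C:9](C)C`. The ring has six atoms: S1, C2, C6, C5, C4 and C9. C9 is the saturated ring carbon joined to sulfur and carries two methyl groups, and C6 carries the propyl chain. Reading across the arrow, S1-C9 breaks, while S1-C2, C9-C4 and C5-C6 each rise to a double bond. C4-C5 and C6-C2 each drop to a single bond.

As drawn, from left to right, this step is a six-electron ring opening of a 2H-thiopyran, in which the bond from sulfur to the saturated ring carbon breaks, to an open-chain thiocarbonyl compound with a cis middle double bond.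

From the structures alone, what should this step cost, and what should its saddle point look like? The forecaster reasoned that the two methyl groups on C9 would make the breaking bond a tertiary one and weaken it. It expected that to lower the barrier. The forecaster argued that the new carbon-sulfur double bond would be a weak pi bond beside the sigma bond lost. The open form should therefore lie above the ring, and the opening should be endothermic. The forecaster expected a barrier above that of the oxygen analogue, since the ring should be clearly preferred here. With the product as the less stable end, the transition state should resemble the product more than the reactant. The forecaster pictured the sulfur-carbon bond as already far stretched at that point, beyond a normal single bond and still not severed.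

Now we turn to the calculation. The path runs in one stage, and the saddle point carries a single imaginary frequency of 267i cm-1. We go straight to the breaking bond, which starts from S1-C9 measuring 1.86 Å at the reactant end of the path and arrives at S1-C9 measuring 2.64 Å at the transition state. The forecast of 2.38 Å for S1-C9 is 0.26 Å shorter than the calculated value.

What about the electrons in this stretched structure? Bond orders are Wiberg bond orders in the IAO basis and charges are IAO charges, at B3LYP-D3(BJ)/def2-SVP. Sulfur carries 0.15 e on S1 at the reactant end of the path and -0.07 e on S1 at the transition state. Its partner carries -0.01 e on C9 at the reactant end of the path and 0.12 e on C9 at the transition state.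

Around the ring, the saddle point has a bond order of 1.55 for S1-C2 and a bond order of 1.35 for C6-C2 on the sulfur side. On the side of the dimethyl carbon we find a bond order of 1.46 for C9-C4, a bond order of 1.37 for C4-C5 and a bond order of 1.41 for C5-C6. The breaking bond itself keeps a bond order of 0.28 for S1-C9. S1-C9 has covered 74% of the way to its product bond order. As for the look of the transition state, the blind forecast that the transition state would be late holds: the saddle point is late.

That leaves the energies. What follows is electronic energy at ωB97M-V/def2-TZVP on geometries from B3LYP-D3(BJ)/def2-SVP in the gas phase, with each barrier counted from the minimum at the reactant end of the path, wherever nothing else is named. The opening as a whole comes with a 24.7 kcal/mol reaction energy in electronic energy between the minima at the two ends of the path at ωB97M-V/def2-TZVP//B3LYP-D3(BJ)/def2-SVP in the gas phase. For the climb itself, with the saddle point and the minima on both sides kept as optimised at B3LYP-D3(BJ)/def2-SVP, the barrier in electronic energy above the minimum at the reactant end of the path in the gas phase comes to 23.8 kcal/mol at B3LYP-D3(BJ)/def2-SVP, 29.5 kcal/mol at M06-2X/6-311+G(d,p), 30.7 kcal/mol at M06-2X/def2-TZVP, 30.7 kcal/mol at ωB97X-D/def2-TZVP and 32.1 kcal/mol at ωB97M-V/def2-TZVP. The blind forecast of 32.0 kcal/mol for the barrier in electronic energy above the minimum at the reactant end of the path at ωB97M-V/def2-TZVP//B3LYP-D3(BJ)/def2-SVP in the gas phase lies 0.1 kcal/mol under the calculated value and counts as a hit.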